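`C[C:2](=[CH2:9])[NH:4][C:6](C)(C)[CH3:5]`

Two groups share the nitrogen N4 in this step: a tert-butyl group, with C6 as its central carbon and C5 as one of its three methyl carbons, and an isopropenyl group, with C2 as its central carbon, which bears a methyl group and a double bond to the methylene end C9. The reaction as drawn is `C[C:2](=[CH2:9])[NH:4][C:6](C)(C)[CH3:5]>>C/[C:2]([CH2:9][CH3:5])=[NH+:4]/[C-:6](C)C`. The steps of one class all share one pattern of changing bonds between the same elements; in this step a carbon-carbon bond forms, a carbon-carbon bond breaks, a carbon-nitrogen single bond becomes a double bond and a carbon-carbon double bond becomes a single bond; the members are steps that start from one molecule, taken from a public data set and computed anew. Membership goes by the changing bonds and by which of them share an atom, not by what else the molecule bears; the largest member has 9 non-hydrogen atoms.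

The reactant is a neutral secondary enamine, and N4 bears one hydrogen beside its two carbon groups. C5 and C9 lie at the two ends of the chain C5, C6, N4, C2, C9, and the step joins these two ends while cutting the chain at its first link. The C6-C5 bond breaks, the new C5-C9 bond forms, and C2-C9 drops to a single bond. The two species are isomers. New in the product, `[CH3:5][CH2:9]/[C:2](C)=[NH+:4]\[C-:6](C)C`, is an ethyl group on C2, built from C9 and C5, and a double bond from C2 to N4. N4 now carries a formal positive charge, and C6, which bears two methyl groups, carries a formal negative charge, leaving the molecule neutral overall.

Both barriers are electronic energies in the gas phase, counted from the minimum at the reactant end of the path, on geometries from B3LYP-D3(BJ)/def2-SVP. This step's barrier is 81.7 kcal/mol at M06-2X/def2-TZVP and 82.6 kcal/mol at ωB97M-V/def2-TZVP: it moves by +0.9 kcal/mol. Among the 38 steps of its class computed alike the median move is +0.4 kcal/mol; between -1.2 kcal/mol and +1.5 kcal/mol lie eight of ten: this step lies inside that span. A small median move, +0.4 kcal/mol: the allowance is what to mind; the barrier at ωB97M-V/def2-TZVP of a next step computed alike is estimated by its barrier at M06-2X/def2-TZVP with the class's median added, give or take 1.6 kcal/mol: of the steps counted, eight of ten or more bear that out. On this step itself the barrier at M06-2X/def2-TZVP lies 0.9 kcal/mol from the one at ωB97M-V/def2-TZVP; the median added brings it to 82.1 kcal/mol, 0.5 kcal/mol away: within the allowance. This step is one of the 38 steps counted.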